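Bonds to make and break in `Fc1ccc([C@@H:5]([CH:8]=[CH2:9])[O:6][C:7](C(Cl)(Cl)Cl)=[NH:3])cc1>>Fc1ccc(/[CH:5]=[CH:8]\[CH2:9][NH:3][C:7](C(Cl)(Cl)Cl)=[O:6])cc1`: N3-C9 forms, O6-C5 breaks. The step drawn here, read from left to right, is a [3,3]-sigmatropic rearrangement of an allylic imidate to an amide (the Overman type). The reactant is the imidate: C7 carries the trichloromethyl group, a double bond to N3 and a single bond to O6, and N3 has one hydrogen on it. O6 links C7 to C5, a stereocentre that also holds a hydrogen, a para-fluorophenyl ring and the vinyl group made of C8 and C9. C9 is the methylene end of that vinyl group, with two hydrogens and no substituent. The product is the amide. On the carbonyl side, C7-O6 rises to a double bond and N3-C7 drops to a single bond. Along the carbon chain, C5-C8 rises to a double bond and C8-C9 drops to a single bond. That alkene is drawn cis: the para-fluorophenyl ring on C5 and C9 on C8 stand on the same side of it. C5 bears one hydrogen beside its ring and is no stereocentre in the product. C9 is now a methylene between C8 and N3. At the saddle point the reacting atoms N3, C7, O6, C5, C8 and C9 form a ring of six atoms, in a chair. Every barrier here is an electronic energy at B3LYP-D3(BJ)/def2-SVP; the structures are the gas-phase ones throughout, and a solvent model is laid on them in single-point calculations; the zero of every barrier is the reactant at its lowest located minimum. In the gas phase this step's barrier is 26.7 kcal/mol; in a conductor-like polarizable continuum model of toluene it is 25.7 kcal/mol, and the shift is -1.0 kcal/mol. Taking the 395 counted steps of the class together, eight of ten shifts lie from -1.7 kcal/mol to -0.2 kcal/mol, around a median of -1.0 kcal/mol; this step belongs to those counted and lies within that span. When a further step of the class is taken up, the estimate of the barrier in the conductor-like model of toluene is the value in the gas phase less 1.0 kcal/mol; the margin on that is 0.8 kcal/mol (so far does the span reach from its median); the margin tells how well the one medium's barrier can stand in for the other's, nothing on the continuum model's accuracy; more than half of the median shift is margin here (0.8 kcal/mol of 1.0 kcal/mol): the direction carries to a further step, the size much less so. Put to this step, the rule gives 26.7 kcal/mol less 1.0 kcal/mol, or 25.7 kcal/mol: to the tenth the barrier computed in the conductor-like model of toluene; had nothing been taken off, 1.0 kcal/mol would lie between the two. On the same geometries the more reliable ωB97M-V/def2-TZVP gives this step a gas-phase barrier of 34.8 kcal/mol.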